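I have `C/[CH:5]=[CH:12]\O.N[CH:2]=[O:11]>>C[C@@H:5]1[C@H:2](N)[O:11][C@@H:12]1O` as the first reaction and `CN(O)C(=O)[N:10]=[O:4].[OH2:8]>>CN(O)C(=O)[N:10]([OH:4])[OH:8]` as the second reaction. Of the enol closing a ring onto formamide and water adding to the nitroso compound, which one has the higher free-energy barrier?

I start with the enol, `C/[CH:5]=[CH:12]\O`. I read it as a chain of three carbons. The methyl carbon sits on C5. C5 also carries one hydrogen. C12 carries a hydroxy group and one hydrogen. A double bond joins C5 and C12. Its partner is formamide, `N[CH:2]=[O:11]`. C2 carries an amino group and one hydrogen, and a double bond joins it to O11.

Now the product, `C[C@@H:5]1[C@H:2](N)[O:11][C@@H:12]1O`. I walk round the ring: C5 to C2, C2 to O11, O11 to C12, C12 back to C5. That makes four ring atoms, so the product is an oxetane. C5-C2 forms. C12-O11 forms. C12-C5 drops to a single bond. C2-O11 drops to a single bond. I check each atom in turn. C5 ends with single bonds to the methyl carbon, C2, C12 and a hydrogen. C2 ends with single bonds to C5, O11, the amino nitrogen and a hydrogen. C12 ends with single bonds to C5, O11, the hydroxy oxygen and a hydrogen. O11 is now the ring oxygen, bonded to C2 and C12. So C12 bears two oxygens, and C2 bears an oxygen and a nitrogen. The drawing marks a configuration at C5, C2 and C12. The methyl, amino and hydroxy groups come through untouched. C5, C2, O11 and C12 form a ring of four atoms at the transition state.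

I turn to the other drawing. The larger partner is `CN(O)C(=O)[N:10]=[O:4]`. I read it from the left. A methyl group sits on a nitrogen, and that nitrogen also bears a hydroxy group. The same nitrogen is bonded to a carbonyl carbon. The carbonyl carbon also bears N10, and a double bond joins N10 to O4. That end is the nitroso group. The other partner is water, `[OH2:8]`, with O8 labelled; I call the hydrogen that leaves it H8.

The product is `CN(O)C(=O)[N:10]([OH:4])[OH:8]`. N10-O8 forms. O4-H8 forms. O8-H8 breaks. N10-O4 drops to a single bond. So the former H8 now sits on O4. O8 keeps its other hydrogen and is bonded to N10. N10 ends with three single bonds: to the carbonyl carbon, to O4 and to O8. It carries two hydroxy groups. With the one on the methyl-bearing nitrogen, the product has three hydroxy groups. The carbonyl group and the methyl group come through untouched. N10, O4, H8 and O8 form a ring of four atoms at the transition state.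

I line up the two drawings. Two bonds form in each reaction. One breaks in the second reaction, and none breaks in the first. Each reaction has a double bond to oxygen that ends as a single bond. The enol brings a carbon-carbon double bond as well, and water brings none. The product of the first reaction has a ring. The product of the second reaction has none. Its atoms form an open chain. The first reaction has carbon, oxygen and nitrogen atoms, and the second adds a nitrogen-rich chain with a carbonyl group between two nitrogens.

Reading the two accounts side by side, in the second reaction a hydrogen is among the atoms whose bonds form or break, in the first reaction none is; both start from two molecules and end as one; the two are paired because their electronic barriers lie within 5.0 kcal/mol, their heavy atoms within three, they share no molecule and are not of one class.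

The level is ωB97M-V/def2-TZVP on geometries from B3LYP-D3(BJ)/def2-SVP in the gas phase throughout; each barrier is counted from the separated molecules.

Zero-point and thermal terms come from a frequency calculation at B3LYP-D3(BJ)/def2-SVP, at 298.15 K.

For the first reaction, in kcal/mol: 48.4 in electronic energy, 49.9 with zero-point energy, 48.8 as an enthalpy, 62.6 as a free energy (harmonic, 1 atm), 60.8 as a free energy (low modes after Grimme, 1 M).

From electronic energy to free energy, the second reaction's barrier in kcal/mol reads 48.8 (electronic energy), 49.1 (zero-point energy added), 47.5 (enthalpy), 58.5 (free energy, harmonic, 1 atm), 57.2 (free energy, low modes after Grimme, 1 M).

At 298.15 K a move of the standard state from 1 atm to 1 M takes 1.9 kcal/mol (RT ln 24.46) off both free-energy barriers: two molecules become one saddle point in each reaction.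

What is left of the last step once the standard state is set aside, +0.1 in the first reaction and +0.6 kcal/mol in the second, is the low modes' treatment after Grimme.

The two barriers, within 1.0 kcal/mol of each other in electronic energy, lie 3.6 kcal/mol apart in free energy (low modes after Grimme, 1 M), the first reaction's the higher.

Zero-point energy changes the first reaction's barrier less the second's by +1.2, the step to enthalpy by +0.5, the step to free energy by +2.8 and the last step by -0.5 kcal/mol: +4.0 kcal/mol in all, from -0.4 kcal/mol in electronic energy to +3.6 kcal/mol in free energy (low modes after Grimme, 1 M); a plus raises the first reaction's barrier against the second's.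

The largest of the four parts is that of the step to free energy; that step leads in 42 of every 100 pairs of this kind (a hydrogen at the changing bonds in one reaction alone; both from two molecules to one) chosen as this one is, computed alike, in which one step leads at all.

Going from enthalpy to free energy (harmonic, 1 atm) moves the first reaction's barrier by +13.8 and the second reaction's by +11.0 kcal/mol: the first reaction's step is the higher by 2.8 kcal/mol.

Of the first reaction's step of +13.8 kcal/mol from enthalpy to free energy (harmonic, 1 atm), translation gives +10.6, rotation +5.3, the vibrations -2.1 kcal/mol.

The second reaction: translation +10.2, rotation +2.9, vibrations -2.1 kcal/mol: together the step of +11.0 kcal/mol from enthalpy to free energy (harmonic, 1 atm).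

Of the two parts of this step, only in the motion of whole molecules (translation and rotation) do the two reactions differ by more than 0.5 kcal/mol: by 2.8 kcal/mol; not in the vibrations; in 82 of 100 pairs of this kind in which this step leads the larger of the two differences comes from the motion of whole molecules.

As in 67 of 100 pairs of this kind, the reaction with a hydrogen among the atoms whose bonds form or break has the lower zero-point step; this share is counted over all pairs of the kind, and asks only which zero-point step is the lower.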